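Notes to self, starting from `N#C[C:1]([O:7][C:2](N)=O)=[CH2:5]>>N#C[C:1](=[O:7])[CH2:5][C:2](N)=O`: C1 carries a cyano group, O7 and a double bond to the methylene end C5, while C2, bonded to O7, carries an amino group and a carbonyl oxygen. In this step, as in every member of its class, a carbon-carbon bond forms, a carbon-oxygen bond breaks, a carbon-oxygen single bond becomes a double bond and a carbon-carbon double bond becomes a single bond; the members are steps that start from one molecule, all from a public data set and recomputed here. In the steps of one class the same bonds change and the same ones share an atom; the members have at most 10 non-hydrogen atoms. The reactant as a whole is an enol carbamate, with O7 as the single link between its vinyl part and its carbamate part. C5 has two hydrogens and no other substituent. C5 and C2 are three bonds apart in the reactant, along the chain C5, C1, O7, C2. In this step the new C5-C2 bond forms at the methylene end, C2-O7 breaks, C1-O7 rises to a double bond and C5-C1 drops to a single bond. At the saddle point the reacting atoms C1, O7, C2 and C5 form a ring of four atoms. The product is an open chain with a new carbon-carbon link: C1 now bears O7 as a ketone oxygen, which makes it the carbonyl carbon of an acyl cyanide, C5 now stands as a methylene between two carbonyl carbons, and C2 is now the carbon of a primary amide. B3LYP-D3(BJ)/def2-SVP for energies, geometries and harmonic frequencies alike, an ideal gas at 298.15 K and 1 atm; in this class one molecule passes through the saddle point, and barriers count from the minimum at the reactant end of the path. Three terms lead from the electronic barrier to the free energy of activation: zero-point energy, thermal enthalpy, and minus the temperature times the entropy, each as a change. For this step the calculation gives 59.2 kcal/mol in electronic energy and 58.0 kcal/mol in free energy: its correction is -1.2 kcal/mol. The class is counted over 79 steps: their median correction is -1.8 kcal/mol, and four in five of them fall between -3.5 kcal/mol and -0.3 kcal/mol; the step told here lies inside that range. The rule to carry over: electronic barrier less 1.8 kcal/mol gives the barrier in free energy, within 1.7 kcal/mol for at least four in five counted steps. What the median correction gives here, 57.4 kcal/mol, misses the computed 58.0 kcal/mol by 0.6 kcal/mol: inside the margin.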